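Look at the drawn structures and the ketene `C[CH:1]=[C:6]=O` is the same in both reactions: its terminal carbon C1 carries a methyl group and a hydrogen, and its central carbon C6 carries the ketene oxygen. Only the aldehyde differs. In the one reaction it is `[O:8]=[CH:9]CC1CCCC1`, with a cyclopentyl ring, and in the other it is `CC(C)(C)OC[CH:9]=[O:8]`, with a tert-butoxy group. In both partners the aldehyde carbon C9 carries a hydrogen, the carbonyl oxygen O8 and a methylene. The varied group hangs on that methylene. It sits one carbon away from C9 and is bonded to no reacting atom. Two bonds form, C1-C9 and C6-O8, while C1-C6 drops to a single bond and C9-O8 drops to a single bond. The four-membered lactone `C[C@@H]1C(=O)O[C@H]1CC1CCCC1` is the product of the cyclopentyl member, and `C[C@H]1C(=O)O[C@@H]1COC(C)(C)C` is that of the tert-butoxy member.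

What does so remote a change do to the barrier? The forecaster reasoned that the oxygen of the tert-butoxy group would pull electron density through the methylene away from C9. It expected this to make C9 a better electrophile for C1. It judged that the tert-butyl group would stand clear of the forming bonds. The forecaster expected the tert-butoxy member to have the lower barrier, and it reasoned that the saturated carbon in between would damp the effect.

Unless something else is named, an energy here is an electronic energy at ωB97M-V/def2-TZVP on geometries from B3LYP-D3(BJ)/def2-SVP in the gas phase, and a barrier is counted from the complex of the two partners. On the order of the two barriers, the blind forecast that the tert-butoxy member would have the lower barrier does not hold: the barrier in electronic energy above the complex of the two partners at ωB97M-V/def2-TZVP//B3LYP-D3(BJ)/def2-SVP in the gas phase for the cyclopentyl member, 25.8 kcal/mol, is lower than that for the tert-butoxy member, 28.0 kcal/mol. The blind forecast of 1.5 kcal/mol for the gap by which the tert-butoxy member would lie below the other, both barriers taken in electronic energy above the complex of the two partners at ωB97M-V/def2-TZVP//B3LYP-D3(BJ)/def2-SVP in the gas phase, came out 3.7 kcal/mol too large. With the swap of the group on the methylene, the barrier in electronic energy above the complex of the two partners at ωB97M-V/def2-TZVP//B3LYP-D3(BJ)/def2-SVP in the gas phase of the cyclopentyl member lies 2.2 kcal/mol below that of the tert-butoxy member.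

The next place to look is the transition state of each member. The bond orders are of Wiberg's kind, in the IAO basis and the charges are IAO charges, at B3LYP-D3(BJ)/def2-SVP. The transition state is central in both members. The changed group hangs on the methylene at C9, and C9 is the atom to check now. The calculation shows C9 with a charge of 0.22 e at the transition state of the cyclopentyl member, beside C9 with a charge of 0.20 e at the transition state of the tert-butoxy member. For the remaining reacting atoms and the two forming bonds, the two members are about the same in the mean share of their change in bond order that the two forming bonds have made, the charge on C1, the charge on C6, the charge on O8 and the synchronicity, all at the transition state.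

Then comes the end of the step, with the lactone closed. Here the reaction energy in electronic energy between the minima at the two ends of the path at ωB97M-V/def2-TZVP//B3LYP-D3(BJ)/def2-SVP in the gas phase for the tert-butoxy member, -31.0 kcal/mol, and that for the cyclopentyl member, -31.6 kcal/mol, are about the same.

One further comparison remains, on the method that made the geometries. For the cyclopentyl ring the calculation has a 23.5 kcal/mol barrier in electronic energy above the complex of the two partners at B3LYP-D3(BJ)/def2-SVP in the gas phase for the cyclopentyl member. With the tert-butoxy group in its place, the calculation has a 25.0 kcal/mol barrier in electronic energy above the complex of the two partners at B3LYP-D3(BJ)/def2-SVP in the gas phase for the tert-butoxy member.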